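`N#CC[C:2]1=[C:4](C(F)(F)F)[CH2:6][O:8][C:3](=O)[CH2:9]1`

Student: What does swapping the cyanomethyl group for a methyl group do to the loss of carbon dioxide from this ring?

Tutor: Start with the one change. The cyanomethyl group on C2 of `N#CC[C:2]1=[C:4](C(F)(F)F)[CH2:6][O:8][C:3](=O)[CH2:9]1` becomes a methyl group on C2 of `CC1=C(C(F)(F)F)COC(=O)C1`, and the rest of the molecule stays as it is. Each molecule is a six-membered ring with an ester group built into it.

Now write out the step for the cyanomethyl member: `N#CC[C:2]1=[C:4](C(F)(F)F)[CH2:6][O:8][C:3](=O)[CH2:9]1>>N#CC[C:2]([C:4](C(F)(F)F)=[CH2:6])=[CH2:9].O=[C:3]=[O:8]`. Two bonds break, C9-C3 and C6-O8, and the ring opens to a diene and carbon dioxide. C9-C2 rises to a double bond, C4-C6 rises to a double bond, O8-C3 rises to a double bond, and C2-C4 drops to a single bond.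

So where does the group sit? C2 neither gains nor loses a neighbouring atom, but two of the changing bonds end on it. Its neighbour C9 is an atom that loses a bond.

That leaves some open questions. How high is the barrier in each member? Where do the two breaking bonds stand at each transition state? Where does each step end?

Take the energies with this convention: unless something else is named, an energy here is an electronic energy at ωB97M-V/def2-TZVP on geometries from B3LYP-D3(BJ)/def2-SVP in the gas phase, and a barrier is counted from the reactant at its lowest located minimum. In the calculation, going from the cyanomethyl member to the methyl member lowers the barrier in electronic energy above the reactant at its lowest located minimum at ωB97M-V/def2-TZVP//B3LYP-D3(BJ)/def2-SVP in the gas phase by 1.5 kcal/mol, from 45.6 kcal/mol to 44.1 kcal/mol.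

Now look inside each transition state, with this scale for the bonds and atoms: bond orders are Wiberg bond orders in the IAO basis and charges are IAO charges, at B3LYP-D3(BJ)/def2-SVP. The group stands on a neighbour of C9. The bond to ask about next is C9-C3, set beside C6-O8. At the transition state of the cyanomethyl member, C9-C3 is less advanced than C6-O8, and C6-O8 is further along than C9-C3 at the transition state of the methyl member.

Where on the path do the two saddle points stand? The transition state is central in both members.

How do the two breaking bonds and the atoms C9, C6, O8 and C3 compare between the members? The two members are about the same in the share of its change in bond order that C9-C3 has made, the share of its change in bond order that C6-O8 has made, the charge on C9, the charge on C6, the charge on O8 and the charge on C3, all at the transition state.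

And where does each step end? Here the calculation has it that the reaction energy in electronic energy between the separate, relaxed molecules of the two sides at ωB97M-V/def2-TZVP//B3LYP-D3(BJ)/def2-SVP in the gas phase for the cyanomethyl member, 0.3 kcal/mol, is lower than that for the methyl member, 1.8 kcal/mol.

Finally, set the two barriers side by side with the method that produced the geometries: the barrier in electronic energy above the reactant at its lowest located minimum at B3LYP-D3(BJ)/def2-SVP in the gas phase for the methyl member, 39.2 kcal/mol, is lower than that for the cyanomethyl member, 40.3 kcal/mol.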